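In `COC(=O)C[N+:4](=[CH2:7])[O-:8].C1COC([C:9]#[N:2])O1>>COC(=O)C[N:4]1[CH2:7][N:2]=[C:9](C2OCCO2)[O:8]1` two bonds have to form, C7-N2 and O8-C9, and none has to break outright. In the same step C7-N4 drops to a single bond, and the triple bond N2-C9 ends as a double bond. The product holds a ring of five atoms: N4, C7, N2, C9 and O8.

What does each partner bring? In `COC(=O)C[N+:4](=[CH2:7])[O-:8]` N4 carries a positive formal charge and O8 a negative one, C7 is a methylene end doubly bonded to N4, and a methyl ester hangs from N4 through one carbon. This molecule stays the same throughout the pair.

What is changed? The other partner is a cyano compound, and the change stands on its carbon. The 1,3-dioxolan-2-yl group of `C1COC([C:9]#[N:2])O1` gives way to the 3-chlorophenyl group of `Clc1cccc([C:9]#[N:2])c1`. C9 gains a bond, O8-C9, and the group is attached directly to it. Two questions are open. How high is the barrier with each group? And what happens at the transition state to O8-C9, the bond on the changed carbon, and to C7-N2, at the other end of the new ring?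

The barriers come next, and unless something else is named, barriers are counted from the separated molecules and given in electronic energy, in the gas phase, at ωB97M-V/def2-TZVP//B3LYP-D3(BJ)/def2-SVP. In the calculation, from the 1,3-dioxolan-2-yl member to the 3-chlorophenyl member the barrier in electronic energy above the separated molecules at ωB97M-V/def2-TZVP//B3LYP-D3(BJ)/def2-SVP in the gas phase goes up by 1.7 kcal/mol, from 7.7 kcal/mol to 9.4 kcal/mol.

Where on the path does each saddle point stand? For what comes now, the bond orders are of Wiberg's kind, in the IAO basis, at B3LYP-D3(BJ)/def2-SVP. In the optimised structures, the transition state is early in both members.

How far have O8-C9 and C7-N2 come in the two members? Here the two members are about the same in the mean share of their change in bond order that the two forming bonds have made, the share of its change in bond order that C7-N2 has made and the share of its change in bond order that O8-C9 has made, all at the transition state.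

How evenly do the two new bonds grow? The calculation has this answer for the pair: the synchronicity at the transition state of the 3-chlorophenyl member, 1.00, is larger than that at the transition state of the 1,3-dioxolan-2-yl member, 0.93. Looking inside one member, at the transition state of the 3-chlorophenyl member, C7-N2 and O8-C9 are about equally far along.

Where does the step end? Each member closes its ring of five atoms, with its own group on C9. For these two products, the reaction energy in electronic energy between the separate, relaxed molecules of the two sides at ωB97M-V/def2-TZVP//B3LYP-D3(BJ)/def2-SVP in the gas phase for the 1,3-dioxolan-2-yl member, -33.5 kcal/mol, and that for the 3-chlorophenyl member, -33.3 kcal/mol, are about the same.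

How far does the difference in barrier hang on the method? At the stage of the geometries, the barrier in electronic energy above the separated molecules at B3LYP-D3(BJ)/def2-SVP in the gas phase for the 3-chlorophenyl member, 4.7 kcal/mol, is higher than that for the 1,3-dioxolan-2-yl member, 2.7 kcal/mol.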